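What could the forecaster see? It had the structures, the bonds that change, the level of theory and the medium. It had no number from the calculation. So what do the structures themselves offer? The step as drawn is `C[B:5](C)[CH2:2]/[CH:1]=[CH:8]/c1ccc([N+](=O)[O-])cc1>>C[B:5](C)[C@@H:8](c1ccc([N+](=O)[O-])cc1)[CH:1]=[CH2:2]`.

The step drawn here, read from left to right, is a 1,3-borotropic shift of an allylboron compound.

On the left, B5 carries two methyl groups and is bonded to C2, the methylene end of a three-carbon chain. C1 and C8 share the double bond, and C8 bears the ring with the nitro group in the para position. On the right, B5 is bonded to C8, which keeps its ring, and the double bond lies between C1 and C2. In the drawing, B5-C8 forms and B5-C2 breaks, while C2-C1 rises to a double bond and C1-C8 drops to a single bond. Three things have to be known: how high the barrier is, how long the two bonds to boron are at the transition state, and where on the path that transition state lies.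

From the structures alone, the forecaster pictured boron bridging C2 and C8 at the transition state. The forecaster reasoned that placing boron on C8 would break the conjugation of the alkene with the ring and would make the step uphill. It argued that the nitro-bearing ring should stabilise partial negative charge at C8 and should lower the barrier. The forecaster assumed that the uphill balance would shift the saddle point toward the product. It expected both boron-carbon distances to be stretched beyond a normal single bond, with the distance to C2 the longer one. The forecaster inferred a single figure for the barrier and a length for each of the two bonds. It concluded that the transition state would be central.

What can the calculation say to each of these? Energies need their terms fixed at the outset: unless something else is named, an energy here is an electronic energy at ωB97M-V/def2-TZVP on geometries from B3LYP-D3(BJ)/def2-SVP in the gas phase, and a barrier is counted from the minimum at the reactant end of the path. The balance of the step is the quantity to pin down next, and the calculation arrives at a 3.9 kcal/mol reaction energy in electronic energy between the minima at the two ends of the path at ωB97M-V/def2-TZVP//B3LYP-D3(BJ)/def2-SVP in the gas phase. How high is the climb between those two ends? The computed path reaches a barrier in electronic energy above the minimum at the reactant end of the path at ωB97M-V/def2-TZVP//B3LYP-D3(BJ)/def2-SVP in the gas phase that comes to 12.8 kcal/mol. The blind forecast of 13.0 kcal/mol for the barrier in electronic energy above the minimum at the reactant end of the path at ωB97M-V/def2-TZVP//B3LYP-D3(BJ)/def2-SVP in the gas phase came out 0.2 kcal/mol too high, which counts as a hit.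

What does the geometry of that transition state look like, bond by bond? The bond that breaks starts with B5-C2 measuring 1.59 Å at the reactant end of the path. The optimised saddle structure has B5-C2 measuring 1.95 Å at the transition state. The forecast of 2.10 Å for B5-C2 came out 0.15 Å too long, which counts as a hit. The bond that forms ends with B5-C8 measuring 1.61 Å at the product end of the path. On the way there the path passes through B5-C8 measuring 1.78 Å at the transition state. The forecast of 2.05 Å for B5-C8 came out 0.27 Å too long. Set side by side, B5-C2 at the transition state, 1.95 Å, is longer than B5-C8, 1.78 Å.

What marks that structure as a transition state? It carries a single imaginary frequency of 257i cm-1. Within that mode, B5-C2 makes up 74% of the stretching of the two forming and breaking bonds in the imaginary mode, and B5-C8 makes up 26% of the stretching of the two forming and breaking bonds in the imaginary mode. Is anything lurking between the two ends? Along the path the bonds change in one stage.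

Charges and bond orders need their terms fixed as well: bond orders are Wiberg bond orders in the IAO basis and charges are IAO charges, at B3LYP-D3(BJ)/def2-SVP. Where does charge sit on the three atoms concerned? Boron carries a charge of 0.36 e on B5 at the reactant end of the path and then a charge of 0.21 e on B5 at the transition state. The calculation assigns C2 a charge of -0.38 e on C2 at the reactant end of the path and then a charge of -0.29 e on C2 at the transition state. The ring-bearing carbon has a charge of -0.16 e on C8 at the reactant end of the path and then a charge of -0.19 e on C8 at the transition state.

That leaves the third question: how far have the bonds come? The two bonds to boron show B5-C8 with a bond order of 0.60 and B5-C2 with a bond order of 0.48. Along the carbon chain stand C2-C1 with a bond order of 1.38 and C1-C8 with a bond order of 1.16. The calculation adds a synchronicity of 0.89 at the transition state. B5-C8 has made 66% of its change in bond order at the transition state, and B5-C2 has made 53% of its change in bond order. On average the two forming and breaking bonds stand at 59% of their change in bond order. The blind forecast that the transition state would be central holds: the transition state is central.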